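I start with the bonds in `C/[CH:9]=[CH:2]/[CH:5]=[CH:4]/Cl.N#Cc1cccc([CH:8]=[O:7])c1>>C[C@@H:9]1[CH:2]=[CH:5][C@H:4](Cl)[C@@H:8](c2cccc(C#N)c2)[O:7]1`: C4-C8 has to form, and C9-O7 has to form. Every atom of both molecules stays in the product. The rest is a shift of double bonds. C8-O7 drops to a single bond. C2-C9 drops to a single bond. C4-C5 drops to a single bond. C5-C2 rises to a double bond.

Now the substituents. C9 carries the methyl group. C4 carries the chlorine. C8 is the aldehyde carbon, and its aryl ring carries the cyano group. O7 ends up joined to both C8 and C9, and C4 ends up joined to C8, so a ring closes through O7, C9, C2, C5, C4 and C8. As drawn, from left to right, this step is a hetero-Diels-Alder reaction of a diene with a heterodienophile. At the saddle point the reacting atoms form a ring of six atoms, and the shape is exo.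

I take the saddle point and the minima on both sides as optimised at B3LYP-D3(BJ)/def2-SVP. Every other level is a single point on those structures. What is open? How high is the barrier at each level? What does each change of level do to it? What is the reaction energy at each?

One convention comes before any energy: unless something else is named, an energy here is an electronic energy at B3LYP-D3(BJ)/def2-SVP in the gas phase and a barrier is counted from the separated molecules.

I take the shifts before the barriers, one functional after another, then one basis set after another. What does the dispersion term do? At B3LYP-D3(BJ)/def2-SVP, in electronic energy, the D3(BJ) dispersion term lowers the barrier, counted from the separated molecules, by 10.9 kcal/mol. What does the next single point do? From B3LYP-D3(BJ)/def2-SVP to M06-2X/6-311+G(d,p)//B3LYP-D3(BJ)/def2-SVP the barrier, counted from the separated molecules, rises by 3.8 kcal/mol; both barriers are in electronic energy in the gas phase. And the one after it? From B3LYP-D3(BJ)/def2-SVP to ωB97X-D/6-311+G(d,p)//B3LYP-D3(BJ)/def2-SVP the barrier, counted from the separated molecules, rises by 6.2 kcal/mol; both barriers are in electronic energy in the gas phase. And the last single point? From B3LYP-D3(BJ)/def2-SVP to ωB97X-D/def2-TZVP//B3LYP-D3(BJ)/def2-SVP the barrier, counted from the separated molecules, rises by 8.3 kcal/mol; both barriers are in electronic energy in the gas phase.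

Now the barriers themselves, in that order. For the level of the structures, the calculation returns a 17.0 kcal/mol barrier in electronic energy above the separated molecules at B3LYP-D3(BJ)/def2-SVP in the gas phase. With the dispersion term left out, I get a 27.9 kcal/mol barrier in electronic energy above the separated molecules at B3LYP/def2-SVP//B3LYP-D3(BJ)/def2-SVP in the gas phase. The next single point yields a 20.8 kcal/mol barrier in electronic energy above the separated molecules at M06-2X/6-311+G(d,p)//B3LYP-D3(BJ)/def2-SVP in the gas phase. After that comes a 23.2 kcal/mol barrier in electronic energy above the separated molecules at ωB97X-D/6-311+G(d,p)//B3LYP-D3(BJ)/def2-SVP in the gas phase. The last single point gives a 25.3 kcal/mol barrier in electronic energy above the separated molecules at ωB97X-D/def2-TZVP//B3LYP-D3(BJ)/def2-SVP in the gas phase.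

That leaves the two ends of the step: the diene and the aldehyde on one side, the ring on the other. How do they stand at each level? I keep the order. The calculation starts this series with a -23.6 kcal/mol reaction energy in electronic energy between the separate, relaxed molecules of the two sides at B3LYP-D3(BJ)/def2-SVP in the gas phase. With the dispersion term left out, the entry is a -14.3 kcal/mol reaction energy in electronic energy between the separate, relaxed molecules of the two sides at B3LYP/def2-SVP//B3LYP-D3(BJ)/def2-SVP in the gas phase. Next stands a -27.4 kcal/mol reaction energy in electronic energy between the separate, relaxed molecules of the two sides at M06-2X/6-311+G(d,p)//B3LYP-D3(BJ)/def2-SVP in the gas phase. Then I have a -25.0 kcal/mol reaction energy in electronic energy between the separate, relaxed molecules of the two sides at ωB97X-D/6-311+G(d,p)//B3LYP-D3(BJ)/def2-SVP in the gas phase. The series closes with a -22.7 kcal/mol reaction energy in electronic energy between the separate, relaxed molecules of the two sides at ωB97X-D/def2-TZVP//B3LYP-D3(BJ)/def2-SVP in the gas phase.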